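The drawing `COC(OC)/[C:5](=[CH:3]/[CH-:4][N+:8]#[C:2]C)[CH3:1]>>COC(OC)[C:5](/[CH:3]=[CH:4]\[N:8]=[CH:2]\C)=[CH2:1]` places a methyl group, C1, and a dimethoxymethyl group on C5, and a second methyl group on C2, at the other end of a six-atom chain.

As drawn, from left to right, this step is a [1,6] shift of hydrogen from a methyl group, cis to the dipole on the far carbon of the vinyl group, to the nitrile carbon of a C-vinyl nitrile ylide, giving a 2-azatriene.

The hydrogen concerned is H1, one of the three on C1 in the reactant. That reactant carries its formal charges on adjacent atoms, minus on C4 and plus on N8, and N8 is triply bonded to C2, a carbon with no hydrogen on it. In the reactant, C5-C3 is drawn with C1 and C4 on the same side, and the dimethoxymethyl group opposite C4. The product carries no formal charge: N8 is doubly bonded to C2, C2 bears the former H1 beside its methyl group, and C1 is a terminal methylene with two hydrogens. The new bond is H1-C2, and the bond that is gone is H1-C1. C1-C5 rises to a double bond and C3-C4 rises to a double bond, whereas C5-C3 drops to a single bond. The new double bond C3-C4 is drawn cis, with C5 and N8 on the same side of it.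

Energies, geometries and harmonic frequencies alike come from B3LYP-D3(BJ)/def2-SVP, gas phase; throughout this class one molecule becomes another; both reaction energies are taken between the reactant and the product, each at its lowest located minimum, the reactant side's energy being taken off the product side's; free energies are for ideal gases at 298.15 K, each species at 1 atm; the entropy term of a correction is minus that temperature times the change of entropy, so a loss of entropy gives it a plus sign. The electronic reaction energy of this step, -17.9 kcal/mol, becomes -15.0 kcal/mol in free energy: the correction amounts to +2.9 kcal/mol. Zero-point energy and thermal enthalpy give +0.7 kcal/mol of the correction, the entropy term +2.2 kcal/mol. Taking every class together, over 17,607 computed steps in which one molecule becomes another, none larger than 26 non-hydrogen atoms, the median correction is +0.1 kcal/mol, four in five from -1.6 kcal/mol to +3.1 kcal/mol; a step of an unknown class can go by the rule by the count of molecules: its electronic reaction energy alone, with a margin of 3.0 kcal/mol. Narrowed to this class (166 counted steps) the median correction is +2.2 kcal/mol and four in five fall between +1.3 kcal/mol and +3.2 kcal/mol; the step told here stands inside that range. The reaction energy in free energy of a further step of this class is estimated as its electronic reaction energy plus 2.2 kcal/mol, the margin being 1.0 kcal/mol, and at least four in five of the counted corrections lie that near the median; what the margin covers is the correction's spread, not the error of a reaction energy. On this step the rule by the count of molecules adds nothing: -17.9 kcal/mol against -15.0 kcal/mol computed, 2.9 kcal/mol apart, inside the count's margin of 3.0 kcal/mol. By the class's rule the estimate is -17.9 kcal/mol plus 2.2 kcal/mol, or -15.7 kcal/mol: a gap of 0.7 kcal/mol to the computed -15.0 kcal/mol, inside that rule's margin of 1.0 kcal/mol; of the two the class's rule lands nearer.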